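`C[C:1]1([CH:5]=[O:4])N[CH:8]1[OH:3]`

A methyl group and a formyl group, C5 with O4, sit on C1, and a hydroxyl group, O3 with H3, sits on C8, in the reaction `C[C:1]1([CH:5]=[O:4])N[CH:8]1[OH:3]>>C/[C:1](N[CH:8]=[O:3])=[CH:5]/[OH:4]`. The steps classed with this one are steps that start from one molecule, taken from two public data sets and computed anew; they share one pattern of bonds with it: a hydrogen-oxygen bond forms, a carbon-carbon bond breaks, a hydrogen-oxygen bond breaks, a carbon-carbon single bond becomes a double bond, a carbon-oxygen single bond becomes a double bond and a carbon-oxygen double bond becomes a single bond. The class takes in which changing bonds share an atom and leaves out all else in a structure; in size the members go up to 10 non-hydrogen atoms.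

What joins these two carbons? C1 and C8 are neighbours in a three-membered ring, closed by a nitrogen that bears one hydrogen. C8 and C5 each bear one hydrogen as well.

Which bonds change? C1-C8 breaks, and the ring opens. O3-H3 breaks and O4-H3 forms, which carries H3 from the hydroxyl group across to the formyl oxygen. C8-O3 rises to a double bond, C1-C5 rises to a double bond, and C5-O4 drops to a single bond.

Which atoms take part at the saddle point? There the reacting atoms C1, C5, O4, H3, O3 and C8 form a ring of six atoms.

What is new in the product? The three-membered ring is gone and the chain is open. C1 now bears a double bond to C5, and C5 bears a hydroxyl group, O4 with the former H3. The nitrogen bears a new formyl group, C8 with O3.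

On geometries from B3LYP-D3(BJ)/def2-SVP throughout: electronic energies in the gas phase, with barriers from the minimum at the reactant end of the path. 6.9 kcal/mol at B3LYP/def2-SVP, 7.0 kcal/mol at B3LYP-D3(BJ)/def2-SVP: this step's barrier moves by +0.1 kcal/mol between the two. For that change the class's median is -0.5 kcal/mol over 36 steps computed alike; eight of ten lie between -0.8 kcal/mol and 0.0 kcal/mol; this step lies over the upper end of that span. In the median the class hardly moves, by -0.5 kcal/mol: what matters is the allowance; for a next step of this class computed alike, add the class's median to its barrier at B3LYP/def2-SVP and allow 0.5 kcal/mol either way for the barrier at B3LYP-D3(BJ)/def2-SVP: eight of ten or more of the counted steps lay inside. For this step the sum of 6.9 kcal/mol and the median is 6.4 kcal/mol; the barrier at B3LYP-D3(BJ)/def2-SVP is 7.0 kcal/mol, 0.6 kcal/mol away, outside the allowance; without the median the distance is 0.1 kcal/mol; here the barrier at B3LYP/def2-SVP taken as it is lies nearer than the sum. This step belongs to the 36 steps counted.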